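Start with what the forecaster could see, and what not. It had the structures in front of it, the bonds that change and the question asked; it had no number from the calculation. You can put yourself in the same seat, so here is the step as drawn: `C/[N:8]=[N+:7](\C)[N-:5]C(=O)C(F)(F)F.COC(=O)C[C:6]#[CH:9]>>COC(=O)C[C:6]1=[CH:9][N:5](C(=O)C(F)(F)F)[N:7](C)[N:8]1C`.

As drawn, from left to right, this step is a 1,3-dipolar cycloaddition of an azimine to an alkyne.

Partner A is `C/[N:8]=[N+:7](\C)[N-:5]C(=O)C(F)(F)F`, which bears N5, N7 and N8, and partner B is `[CH:9]#[C:6]CC(=O)OC`, which bears C6 and C9.

What can you read off the drawing? Partner A is a chain of three nitrogens. N7 sits in the middle, with a methyl group and the positive formal charge. N8 at one end carries a methyl group. N5 at the other end carries the negative formal charge and the trifluoroacetyl group. Partner B has a triple bond at its end: C9 bears the terminal hydrogen, and C6 bears the methylene that leads to the methyl ester. Which atoms meet? Two bonds form, N8-C6 and N5-C9, N8-N7 drops to a single bond, and C6-C9 drops from a triple to a double bond. Count around the product ring and you reach five atoms.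

Now think along with the forecaster. What should the two ends of the chain do? The forecaster reasoned that the trifluoroacetyl group would draw the negative charge of N5 into its carbonyl. It concluded that N5 would be the weaker nucleophile. N8 has only a methyl group, and the forecaster judged it to be the richer end. It expected N8 to lead the attack on C6, with N5-C9 lagging, and so it guessed a definite length for each bond, the one to N8 being the shorter.

And how high should the climb be? The forecaster argued that the same acyl group would stabilise the dipole and push the barrier up. It assumed that an alkyne with no activating group would not bring the barrier down much. That reasoning ended in a single figure for the barrier. What about the look of the transition state? The forecaster expected a strongly exothermic step that would keep the new bonds long at the saddle point. It concluded that the transition state should be central.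

Now open the calculation. What does the saddle point look like? The optimised structure has a single imaginary frequency of 408i cm-1. Which atoms move in that mode? Of the stretching of the two forming bonds in the imaginary mode, N8-C6 makes up 58%; of the stretching of the two forming bonds in the imaginary mode, N5-C9 makes up 42%.

Take the methyl-bearing end, where the calculation finds N8-C6 measuring 2.07 Å at the transition state. The forecast of 2.20 Å for N8-C6 came out 0.13 Å too long, which counts as a hit.

At the acylated end you meet N5-C9 measuring 2.13 Å. The forecast of 2.30 Å for N5-C9 came out 0.17 Å too long.

For scale, the path ends with N8-C6 measuring 1.40 Å at the product end of the path and N5-C9 measuring 1.42 Å.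

How far have the bonds come, then? Here, by bond order is meant the Wiberg bond order in the IAO basis, by charge the IAO charge, at B3LYP-D3(BJ)/def2-SVP. The saddle point carries an N8-C6 bond order of 0.40 at the transition state and an N5-C9 bond order of 0.34. The bonds that the partners bring with them stand at an N8-N7 bond order of 1.32 and a C6-C9 bond order of 2.41. N8-C6 has covered 35% of the way to its product bond order, and N5-C9 has covered 32% of the way to its product bond order. The two forming bonds have made 34% of their change in bond order on average. The blind forecast that the transition state would be central does not hold: the transition state is early.

Which orbital pair lies closer in energy? The gap from the HOMO of partner A to the LUMO of partner B at B3LYP-D3(BJ)/def2-SVP, 6.9 eV, is larger than the gap from the HOMO of partner B to the LUMO of partner A at B3LYP-D3(BJ)/def2-SVP, 4.8 eV. And does charge move between the partners? Partner B has given up 0.04 e of charge at the transition state, and partner A has taken up 0.04 e of charge at the transition state.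

Now to the energies. Energies are given in electronic energy at PBE0-D3(BJ)/def2-TZVP//B3LYP-D3(BJ)/def2-SVP in the gas phase, unless something else is named, and a barrier is counted from the separated molecules. What does it cost to bring the partners into shape, and what comes back? The 13.2 kcal/mol of electronic energy to distort partner A, the 15.1 kcal/mol of electronic energy to distort partner B and the electronic interaction energy of -24.9 kcal/mol between them add up to the barrier of 3.4 kcal/mol in electronic energy above the separated molecules at B3LYP-D3(BJ)/def2-SVP in the gas phase.

What happens if you surround the system with a continuum? Going from the gas phase to the SMD (solvation model based on density) continuum model of toluene at B3LYP-D3(BJ)/def2-SVP, in electronic energy, raises the barrier, counted from the separated molecules, by 3.6 kcal/mol. With the polar medium, going from the gas phase to the SMD (solvation model based on density) continuum model of acetonitrile at B3LYP-D3(BJ)/def2-SVP, in electronic energy, raises the barrier, counted from the separated molecules, by 8.0 kcal/mol.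

And the step as a whole? From one side to the other you have a -64.1 kcal/mol reaction energy in electronic energy between the separate, relaxed molecules of the two sides at PBE0-D3(BJ)/def2-TZVP//B3LYP-D3(BJ)/def2-SVP in the gas phase.

That leaves the barrier itself. The barrier in electronic energy above the separated molecules in the gas phase, always with the saddle point and the minima on both sides as optimised at B3LYP-D3(BJ)/def2-SVP, comes to 3.4 kcal/mol at B3LYP-D3(BJ)/def2-SVP, 15.4 kcal/mol at B3LYP/6-31G(d), 10.0 kcal/mol at M06-2X/6-311+G(d,p), 14.6 kcal/mol at ωB97X-D/def2-TZVP and 9.6 kcal/mol at PBE0-D3(BJ)/def2-TZVP. The blind forecast of 18.0 kcal/mol for the barrier in electronic energy above the separated molecules at PBE0-D3(BJ)/def2-TZVP//B3LYP-D3(BJ)/def2-SVP in the gas phase came out 8.4 kcal/mol too high. With the geometries unchanged, a better level, ωB97M-V/def2-TZVP, gives this step a barrier of 11.2 kcal/mol and a reaction energy of -61.4 kcal/mol.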